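`c1c(ccc(Cn2c(-c3[nH]c4c(cccc4)n3)[c:3](nc2CCCC)[Cl:5])c1)F.C1C[NH:8]CC1`

The structures as drawn put chlorine Cl5 on C3, a ring carbon of an imidazole core, and a hydrogen on N8, the ring nitrogen of the pyrrolidine: `c1c(ccc(Cn2c(-c3[nH]c4c(cccc4)n3)[c:3](nc2CCCC)[Cl:5])c1)F.C1C[NH:8]CC1>>n1(c(-c2[nH]c3ccccc3n2)[c:3](nc1CCCC)[NH+:8]1CCCC1)Cc1ccc(cc1)F.[Cl-:5]`. One neighbour of C3 is a ring nitrogen. The other is the ring carbon that carries the benzimidazole substituent, and the ring nitrogen beside that carbon bears the fluorobenzyl group. The butyl group stands on the ring carbon between the two ring nitrogens. On the right of the arrow, N8 bears a positive formal charge and keeps its hydrogen, while chlorine appears as chloride. The step is an attack of a neutral amine at a chlorine-bearing heteroaryl carbon. Two bonds change: C3-N8 forms and C3-Cl5 breaks. Several questions are open. How long are these two bonds at the saddle point, what bond orders do they carry there, which partner gives electrons, and how high is the barrier? The calculation finds 1.80 Å for C3-N8 and 1.92 Å for C3-Cl5 in the transition structure. As references for these two lengths, the optimised structures have C3-Cl5 at 1.72 Å in the path's first minimum and C3-N8 measuring 1.45 Å in the path's last minimum. For the electronic picture, GFN2-xTB yielded both the charges and the Wiberg bond orders. The two bonds carry a C3-N8 bond order of 0.49 in the transition structure and a C3-Cl5 bond order of 0.76. As for the flow of electrons between the partners, the pyrrolidine has given up charge at the transition state, and the substrate has taken up charge at the saddle point. The energies remain. Energies are gas-phase electronic energy, counted from the complex of the two partners, except where stated. Both geometries and energies rest on OrbMol v2 (a neural network potential). The step as drawn has a barrier of 34.7 kcal/mol. Its overall balance is a reaction energy that comes to -18.2 kcal/mol from the first minimum to the last, where the products stay together as an ion pair. The path was traced from one starting conformer. The potential imitates ωB97M-V/def2-TZVPD. One shift fitted to DFT on steps of this kind lowered the energy of the saddle point by three tenths of a kcal/mol.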